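This discussion begins at the reactant end of the path, with a closed five-membered ring: `C[C@@H](C=O)[c:5]1[n:9][s:4][c:2](=O)[o:6]1`. Going round the ring, the atoms run C5, N9, S4, C2, O6 and back to C5. C2 carries an exocyclic carbonyl oxygen, and O6 and S4 are its two ring neighbours. C5 carries the side chain, a stereogenic carbon that bears a methyl group, a formyl group and a hydrogen. N9 and O6 are the ring neighbours of C5.

The step is drawn as `C[C@@H](C=O)[c:5]1[n:9][s:4][c:2](=O)[o:6]1>>C[C@@H](C=O)[C:5]#[N+:9][S-:4].O=[C:2]=[O:6]`. The step drawn here, read from left to right, is a loss of carbon dioxide from a 1,3,4-oxathiazol-2-one to a nitrile sulfide. Reading the two sides against each other shows what the drawing demands. Two ring bonds have to go: C5-O6 breaks, and S4-C2 breaks. These two bonds share no atom, and the ring comes apart into two molecules. One of them holds C2, O6 and the exocyclic oxygen, `O=[C:2]=[O:6]`, with C2-O6 drawn as a double bond. The other holds C5, N9 and S4 with the side chain still on C5, `C[C@H]([C:5]#[N+:9][S-:4])C=O`, with C5-N9 drawn as a triple bond, N9 drawn positive and S4 negative. None of the side chain's own bonds changes in the drawing.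

What the drawing leaves open can be put as three questions. How high does the path climb between its two ends? Where on the path does the transition state lie? And do C5-O6 and S4-C2 change together or one after the other?

Answering them needs a convention for the numbers. Throughout, the level is B3LYP-D3(BJ)/def2-SVP in the gas phase and the energies are given in electronic energy, unless something else is named; a barrier is counted from the minimum at the reactant end of the path. Likewise, by bond order is meant the Wiberg bond order in the IAO basis.

The account now follows the two ring bonds named above, C5-O6 and S4-C2, from the reactant end onward. Attention belongs on their lengths and on their bond orders. 1% into the stretch of the path in which the bonds change, the electronic energy at B3LYP-D3(BJ)/def2-SVP in the gas phase stands at 3.0 kcal/mol above the minimum at the reactant end of the path; C5-O6 is 1.43 Å long (bond order 0.97), S4-C2 is 1.86 Å long (0.97).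

The next place to look at is the top of the climb, with the same two ring bonds in view. The transition state lies at 49% of the stretch of the path in which the bonds change. There, 49% into the stretch of the path in which the bonds change, the electronic energy at B3LYP-D3(BJ)/def2-SVP in the gas phase stands at 33.4 kcal/mol above the minimum at the reactant end of the path; C5-O6 is 2.04 Å long (bond order 0.26), S4-C2 is 2.21 Å long (0.52). The climb to this point comes out as a 33.4 kcal/mol barrier in electronic energy above the minimum at the reactant end of the path at B3LYP-D3(BJ)/def2-SVP in the gas phase. Beside it stands a 40.2 kcal/mol barrier in electronic energy above the minimum at the reactant end of the path at ωB97M-V/def2-TZVP//B3LYP-D3(BJ)/def2-SVP in the gas phase. Judged by how far the bond changes have come, the transition state is late. Seen as a whole, the path runs in one stage.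

This leaves the question of sequence. Which of the two ring bonds has come further at the transition state? At the transition state, C5-O6 is further along than S4-C2. Over the path, along the path S4-C2 lags behind C5-O6. Placed on the path, C5-O6 is half changed at 32% of the stretch of the path in which the bonds change, and S4-C2 is half changed at 49% of that stretch.

What remains is the part of the path beyond the transition state, and the same pair of ring bonds is again what to look at. 97% into the stretch of the path in which the bonds change, the electronic energy at B3LYP-D3(BJ)/def2-SVP in the gas phase stands at 19.0 kcal/mol above the minimum at the reactant end of the path; C5-O6 is 2.52 Å long (bond order 0.01), S4-C2 is 2.67 Å long (0.12). At 97% of that stretch the path is not yet at its end: the energy there lies 9.0 kcal/mol above the minimum at the product end of the path. The calculation finds a reaction energy in electronic energy between the minima at the two ends of the path at B3LYP-D3(BJ)/def2-SVP in the gas phase that comes to 10.0 kcal/mol.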